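`N#C[C:9]#[N+:8][O-:7].COC(=O)[C:1](F)=[CH2:6]`

C9-C6 and O7-C1 are the two bonds to be made in `N#C[C:9]#[N+:8][O-:7].COC(=O)[C:1](F)=[CH2:6]>>COC(=O)[C@:1]1(F)[O:7][N:8]=[C:9](C#N)[CH2:6]1`.

The step drawn here, read from left to right, is a 1,3-dipolar cycloaddition of a nitrile oxide to an alkene.

What are the two molecules on the left? One is the nitrile oxide. Its C9 carries a cyano group and is triply bonded to N8, which has a formal positive charge and is joined to O7, which has a formal negative charge. The other is the alkene. Its double bond C6-C1 has a bare methylene end at C6, while C1 bears a fluorine and a methyl ester group.

What is gone on the right? No bond of the drawing is lost outright. C6-C1 drops to a single bond, C9-N8 is double where it was triple, and both formal charges have disappeared.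

What stands on the right? A single molecule with a five-membered ring, made of one oxygen, one nitrogen and three carbons. The new bond C9-C6 joins the cyano-bearing carbon to the methylene carbon, and the new bond O7-C1 joins the oxygen to the carbon with the fluorine and the ester group. That carbon, C1, is a stereocentre, drawn with one configuration.

Only the level of the energy changes: the geometries are those of B3LYP-D3(BJ)/def2-SVP; each reaction energy is taken between the separate, relaxed molecules of the two sides; all energies are electronic energies in the gas phase. This step's reaction energy is -44.3 kcal/mol at B3LYP-D3(BJ)/def2-SVP and -55.6 kcal/mol at ωB97M-V/def2-TZVP; the shift is -11.3 kcal/mol. For this class (1,539 counted steps), the median shift is -7.2 kcal/mol and eight of ten fall between -9.6 kcal/mol and -5.8 kcal/mol; this step, one of those counted, lies under that span. For a further step in this class, take 7.2 kcal/mol off the value at B3LYP-D3(BJ)/def2-SVP, and the result estimates its reaction energy at ωB97M-V/def2-TZVP, allowing 2.4 kcal/mol (how far the span above reaches from its median); such a margin covers the move from one level to the other and says nothing of the error left at the second. This step by the rule: -44.3 kcal/mol less 7.2 kcal/mol comes to -51.5 kcal/mol; the calculation at ωB97M-V/def2-TZVP has -55.6 kcal/mol; the difference, 4.1 kcal/mol, is outside the margin.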